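`N#C[C:3]1(C#N)[CH2:4][N:6]1c1ccc(C(F)F)cc1`

Which bonds change in this step, and how high is its barrier? Two cyano groups sit on C3, two hydrogens on C4 and an aryl group on N6 in the reaction as drawn, `N#C[C:3]1(C#N)[CH2:4][N:6]1c1ccc(C(F)F)cc1>>N#C[C-:3](C#N)[N+:6](c1ccc(C(F)F)cc1)=[CH2:4]`. As drawn, from left to right, this step is a ring opening of an aziridine to an azomethine ylide.

The reactant is a single molecule built around a three-membered ring of one nitrogen and two carbons, and it carries no formal charges. C3 bears no hydrogen: its four bonds go to the two cyano carbons and to its ring neighbours, C4 and N6. C4 is a ring methylene, bonded to C3 and N6, and it bears nothing beyond its two hydrogens. N6 is a neutral nitrogen with three single bonds, two within the ring and the third to a phenyl ring. That phenyl ring carries a difluoromethyl group para to N6, and both fluorines stand on the one carbon of this group. The aryl group has no bond to C3 or C4.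

The step has one reactant and one product, and no atom enters or leaves. The one bond that breaks is C3-C4, and with it the ring opens. N6-C4 rises to a double bond. The third ring bond stays single as drawn, and it now links the nitrogen to the dicyano carbon in an open chain of three heavy atoms. In the product, C4 is a methylene end doubly bonded to N6, N6 bears the aryl group and a formal positive charge, and C3 bears the two cyano groups and a formal negative charge.

Electronic energies in the gas phase, barriers from the reactant at its lowest located minimum; both levels on geometries from B3LYP-D3(BJ)/def2-SVP. At B3LYP-D3(BJ)/def2-SVP this step's barrier is 24.7 kcal/mol, at B3LYP-D3(BJ)/def2-TZVP 25.4 kcal/mol: a move by +0.7 kcal/mol. That move has a median of +0.6 kcal/mol in its class (57 steps computed alike) and runs from 0.0 kcal/mol to +0.6 kcal/mol in eight of ten: this step lies over the upper end of that span. For a next step of this class computed alike: add the class's median to the barrier at B3LYP-D3(BJ)/def2-SVP and allow for 0.6 kcal/mol: so near the sum came to the barrier at B3LYP-D3(BJ)/def2-TZVP in eight of ten or more of these steps. For this step the sum is 25.3 kcal/mol and the barrier at B3LYP-D3(BJ)/def2-TZVP 25.4 kcal/mol: 0.1 kcal/mol apart, within the allowance. With the geometries unchanged, a better level, ωB97M-V/def2-TZVP, gives this step a barrier of 32.9 kcal/mol.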